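`O=[CH:9][O:1][CH2:2][OH:4]`

A formyl group sits on O1 of `O=[CH:9][O:1][CH2:2][OH:4]`, and a hydroxyl group sits on the neighbouring methylene carbon C2. The step as drawn is `O=[CH:9][O:1][CH2:2][OH:4]>>[O:1]=[CH2:2].O=[CH:9][OH:4]`. Its class: steps of two public data sets, computed anew, in which bonds between the same elements form, break and change their order in the same pattern.

What is each molecule? The reactant is hydroxymethyl formate, the ester of formic acid, with a hydroxymethyl group on the ester oxygen O1. The two products are formaldehyde, `C=O`, and formic acid, `O=CO`.

What sits at each reacting atom? C9 is the formyl carbon: it bears one hydrogen, a carbonyl oxygen drawn with a double bond, and O1. O1 bridges C9 and C2 and bears nothing further. C2 bears two hydrogens, O1 and O4. O4 is the hydroxyl oxygen and bears one hydrogen. The four reacting atoms are two carbons and two oxygens, in the chain C9, O1, C2, O4.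

Which bonds change? C2-O4 breaks, and C9-O1 breaks. C9-O4 forms. C2-O1 rises to a double bond. O4 keeps its hydrogen on both sides of the arrow, so the hydroxyl group passes from C2 to C9. The carbonyl oxygen on C9 and the hydrogens on the two carbons stay where they are drawn.

What shape do the reacting atoms take on the path? At the saddle point, C9, O1, C2 and O4 form a ring of four atoms.

What is new in the products? C9 now bears O4 in place of O1, and the formyl group has become formic acid. O1 now bears C2 alone, through a double bond, and C2 carries its two hydrogens: that pair is formaldehyde.

On geometries from B3LYP-D3(BJ)/def2-SVP throughout: electronic energies in the gas phase, with barriers from the minimum at the reactant end of the path. This step's barrier reads 57.1 kcal/mol at M06-2X/def2-TZVP and 54.0 kcal/mol at ωB97M-V/def2-TZVP, a move by -3.1 kcal/mol. Eight of ten of the 112 steps of its class computed alike show a move between -5.0 kcal/mol and -2.8 kcal/mol, with a median of -3.6 kcal/mol: this step lies inside that span. In eight of ten or more of these steps the class's median, added to the barrier at M06-2X/def2-TZVP, gave the barrier at ωB97M-V/def2-TZVP to within 1.4 kcal/mol: on a next step of the class computed alike allow for that much. For this step too the sum came within the allowance: 53.5 kcal/mol, 0.5 kcal/mol from its barrier at ωB97M-V/def2-TZVP; with nothing added the two barriers lie 3.1 kcal/mol apart; this step is one of the 112 steps counted.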